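In the diene `C1C[C:2](=[CH2:6])[C:4]1=[CH2:8]`, C2 and C4 are neighbouring atoms of a four-membered ring, and each carries an exocyclic methylene end: C6 on C2 and C8 on C4. In the aldehyde `C1CC([CH:3]=[O:9])C1`, C3 is double-bonded to O9 and bears a cyclobutyl group and one hydrogen.

Which bonds change? The reaction as drawn is `C1C[C:2](=[CH2:6])[C:4]1=[CH2:8].C1CC([CH:3]=[O:9])C1>>C1CC([C@@H:3]2[CH2:8][C:4]3=[C:2](CC3)[CH2:6][O:9]2)C1`. Two bonds form, C8-C3 and C6-O9, and the reacting atoms make a ring of six atoms. C3-O9 drops to a single bond. C8-C4 drops to a single bond. C2-C6 drops to a single bond. C4-C2 rises to a double bond.

Where, then, do the two paths part? Both make the same bonds, and they go by the names exo and endo, with the cyclobutyl group as the reference group on the dienophile. The exo path ends in `C1CC([C@@H:3]2[CH2:8][C:4]3=[C:2](CC3)[CH2:6][O:9]2)C1` and the endo path in `C1CC([C@H:3]2[CH2:8][C:4]3=[C:2](CC3)[CH2:6][O:9]2)C1`. These two products are mirror images, and the configuration drawn at C3 is arbitrary, since each path gives both enantiomers.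

What might the structures alone say about the two barriers? The forecaster reasoned that the saturated ring on C3 offered no conjugated acceptor group for the endo arrangement. The forecaster thought that only repulsive contact would remain. The forecaster mistakenly thought that in the endo arrangement the cyclobutyl group would lie near the inner hydrogens of the two methylene ends, whereas that arrangement puts it under the diene, towards C2 and C4. In the exo arrangement, as the forecaster pictured it, the group would point into open space. The forecaster expected that the exo path would have the lower barrier. From the same mistaken premise, the forecaster argued that the gap would be small because the contact would be between a compact group and bare methylene hydrogens.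

What follows is electronic energy at ωB97M-V/def2-TZVP on geometries from B3LYP-D3(BJ)/def2-SVP in the gas phase, with each barrier counted from the separated molecules, wherever nothing else is named. On the order of the two barriers, the blind forecast that the exo path would have the lower barrier does not hold: the barrier in electronic energy above the separated molecules at ωB97M-V/def2-TZVP//B3LYP-D3(BJ)/def2-SVP in the gas phase on the exo path, 26.1 kcal/mol, is higher than that on the endo path, 24.9 kcal/mol. The blind forecast of 1.5 kcal/mol for the gap by which the exo path would lie below the other, both barriers taken in electronic energy above the separated molecules at ωB97M-V/def2-TZVP//B3LYP-D3(BJ)/def2-SVP in the gas phase, came out 2.7 kcal/mol too large.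

How far apart do the reacting atoms stand at each saddle point? The exo path passes through a structure with lengths of 2.05 Å for C8-C3 and 1.98 Å for C6-O9 at the exo transition state. On the endo path the optimised structure has lengths of 2.00 Å for C8-C3 and 2.01 Å for C6-O9 at the endo transition state.

Where do these saddle points lie along their paths? One convention serves here and for the charges further on: bond orders are Wiberg bond orders in the IAO basis and charges are IAO charges, at B3LYP-D3(BJ)/def2-SVP. The transition state is central in both paths.

Which of the two paths comes out ahead? The endo path is favoured over the exo path, of the paths computed. In numbers, the barrier in electronic energy above the separated molecules at ωB97M-V/def2-TZVP//B3LYP-D3(BJ)/def2-SVP in the gas phase of the exo path lies 1.2 kcal/mol above that of the endo path.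

What sets the two saddle points apart? In the geometry, C8-C3 at the endo transition state, 2.00 Å, is shorter than that bond at the exo transition state, 2.05 Å. As for the reacting atoms, the two paths are about the same in the charge on C8, the charge on C6, the charge on C3 and the charge on O9, all at the transition state.

Do the two products differ in energy? The reaction energy in electronic energy between the separate, relaxed molecules of the two sides at ωB97M-V/def2-TZVP//B3LYP-D3(BJ)/def2-SVP in the gas phase on the endo path, -24.1 kcal/mol, and that on the exo path, -24.1 kcal/mol, are about the same. The final comparison sets the barriers side by side once more: the barrier in electronic energy above the separated molecules at B3LYP-D3(BJ)/def2-SVP in the gas phase on the endo path, 19.6 kcal/mol, is lower than that on the exo path, 20.9 kcal/mol.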